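On seeing the structures, the forecaster thought of a single-step addition in which a three-atom unit would close onto a double bond. What the drawings show can be set down before that reasoning is followed. The reaction is `COC(=O)[C:2](C#N)=[N+:3]=[N-:7].C1[CH:6]=[CH:5]1>>COC(=O)[C@:2]1(C#N)[N:3]=[N:7][C@@H:5]2C[C@H:6]12`, and partner A is `COC(=O)[C:2](C#N)=[N+:3]=[N-:7]`, which bears C2, N3 and N7, and partner B is `[CH:5]1=[CH:6]C1`, which bears C5 and C6. C2 bears an ester group and a cyano group. C5 and C6 are the two doubly bonded carbons of a three-membered ring. In the product C2-C6 forms and N7-C5 forms, so a five-membered ring is closed and shares an edge with the three-membered one.

The forecaster reasoned that the two groups on C2 would pull electron density out of the diazo unit, and that N7 would become its electrophilic end. It thought that the ring alkene would act as the electron-rich component. The forecaster inferred that the leading orbital interaction would join the alkene to the nitrogen terminus, so that N7-C5 should be the shorter of the two new contacts at the saddle point. It reasoned also that the two substituents on C2 would keep C6 at a greater distance. On the height of the climb, the forecaster argued that both components would be activated, and that the barrier should stay low even with the cost of bringing two molecules together counted in. The forecaster pictured long forming bonds and reactants that would be little deformed, so it expected an early transition state.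

The optimised saddle point has the reacting atoms in a ring of five atoms, with the ester carbonyl group s-cis to the reacting C2-N3 double bond, and it shows a single imaginary frequency of 443i cm-1. In that mode, C2-C6 makes up 51% of the stretching of the two forming bonds in the imaginary mode. The geometry comes next, one contact at a time. The carbon-carbon contact is found as C2-C6 at 2.35 Å at the transition state, against C2-C6 at 1.52 Å at the product end of the path. On this distance, the blind forecast of 2.45 Å for C2-C6 at the transition state came out 0.10 Å too long, which counts as a hit. The nitrogen-carbon contact appears as N7-C5 at 2.22 Å, to be set beside N7-C5 at 1.44 Å at the product end of the path. The blind forecast of 2.15 Å for N7-C5 at the transition state came out 0.07 Å too short, which counts as a hit.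

How far the bonding has come needs a definition: by bond order is meant the Wiberg bond order in the IAO basis, by charge the IAO charge, at B3LYP-D3(BJ)/def2-SVP. With that in hand, the bond order of C2-C6 at the transition state, 0.25, and that of N7-C5, 0.29, are about the same. The calculation also reports a synchronicity of 0.94 at the transition state, and along the path the bonds change in one stage. Within the diazo unit and the alkene, the analysis gives a bond order of 1.18 for C2-N3 at the transition state, a bond order of 2.34 for N3-N7 and a bond order of 1.60 for C6-C5. The exchange of charge between the two molecules is expressed by a net charge of -0.02 e on partner A at the transition state. As to overall progress, the two forming bonds have made 27% of their change in bond order on average at the transition state. Regarding the position of the saddle point along the path, the blind forecast that the transition state would be early holds: the saddle point is early.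

The energies remain, and a convention is needed for them: unless something else is named, an energy here is a free energy (harmonic, 1 M) at ωB97X-D/def2-TZVP on geometries from B3LYP-D3(BJ)/def2-SVP in the gas phase, and a barrier is counted from the separated molecules. A decomposition is available in electronic energy. Reaching the saddle-point geometry takes 18.2 kcal/mol of electronic energy to distort partner A into its transition-state shape at B3LYP-D3(BJ)/def2-SVP in the gas phase. The alkene requires 6.2 kcal/mol of electronic energy to distort partner B into its transition-state shape at B3LYP-D3(BJ)/def2-SVP in the gas phase. Against these two costs stands an electronic interaction energy of -15.9 kcal/mol between the two distorted partners at the transition state at B3LYP-D3(BJ)/def2-SVP in the gas phase. The same treatment yields a barrier of 8.4 kcal/mol in electronic energy above the separated molecules at B3LYP-D3(BJ)/def2-SVP in the gas phase. For the step as a whole the calculation finds a reaction energy of -35.2 kcal/mol in free energy (harmonic, 1 M) between the separate, relaxed molecules of the two sides at ωB97X-D/def2-TZVP//B3LYP-D3(BJ)/def2-SVP in the gas phase. The climb to the saddle point comes out as a barrier of 27.0 kcal/mol in free energy (harmonic, 1 M) above the separated molecules at ωB97X-D/def2-TZVP//B3LYP-D3(BJ)/def2-SVP in the gas phase. For this height, the blind forecast of 14.0 kcal/mol for the barrier in free energy (harmonic, 1 M) above the separated molecules at ωB97X-D/def2-TZVP//B3LYP-D3(BJ)/def2-SVP in the gas phase came out 13.0 kcal/mol too low.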